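I start with what is drawn. The azide is `N#CC[N:3]=[N+:2]=[N-:6]`. N3 carries a methylene group, and that methylene carries a cyano group. N2 sits in the middle with the formal positive charge. N6 is the terminal nitrogen with the formal negative charge. The alkene is `N#CC[CH:4]=[CH2:7]`. C4 bears one hydrogen and a methylene group that ends in a cyano group. C7 is the unsubstituted methylene end. Each partner therefore has a cyanomethyl arm, one on N3 and one on C4.

Now the product, `N#CC[N:3]1[N:2]=[N:6][CH2:7][C@H:4]1CC#N`. I read the connections. N3-C4 forms. N6-C7 forms. These two arm-bearing atoms become neighbours, and the terminal nitrogen meets the free end of the alkene. C4-C7 drops to a single bond. N3-N2 drops to a single bond. The product is a ring of five atoms as drawn, with one nitrogen-nitrogen double bond left in it, and C4 is now a stereocentre. At the saddle point the reacting atoms also form a ring of five atoms.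

I need an energy next, and I fix the convention before any value: barriers are counted from the separated molecules; unless something else is named they are given in electronic energy, in the gas phase, at B3LYP-D3(BJ)/def2-SVP. The geometries come from that level. I mean the saddle point and the minima on both sides. Every other level is a single point on those geometries.

How high is the barrier at the geometry's own level? How does the value differ at each of the other levels? I leave both open and go through them by name.

The geometry's own level comes first, and the calculation finds a barrier in electronic energy above the separated molecules at B3LYP-D3(BJ)/def2-SVP in the gas phase that comes to 9.9 kcal/mol. For the whole step it has a -31.2 kcal/mol reaction energy in electronic energy between the separate, relaxed molecules of the two sides at B3LYP-D3(BJ)/def2-SVP in the gas phase.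

I keep this functional and its correction and change the basis set. On those geometries I obtain a barrier in electronic energy above the separated molecules at B3LYP-D3(BJ)/def2-TZVP//B3LYP-D3(BJ)/def2-SVP in the gas phase that comes to 14.0 kcal/mol. As a shift, set against B3LYP-D3(BJ)/def2-SVP, B3LYP-D3(BJ)/def2-TZVP//B3LYP-D3(BJ)/def2-SVP raises the barrier, counted from the separated molecules, by 4.2 kcal/mol, both in electronic energy in the gas phase. The step itself comes with a -24.7 kcal/mol reaction energy in electronic energy between the separate, relaxed molecules of the two sides at B3LYP-D3(BJ)/def2-TZVP//B3LYP-D3(BJ)/def2-SVP in the gas phase.

Then the uncorrected level with the Pople basis. I get a barrier in electronic energy above the separated molecules at B3LYP/6-31G(d)//B3LYP-D3(BJ)/def2-SVP in the gas phase that comes to 15.5 kcal/mol. Here set against B3LYP-D3(BJ)/def2-SVP, B3LYP/6-31G(d)//B3LYP-D3(BJ)/def2-SVP raises the barrier, counted from the separated molecules, by 5.6 kcal/mol, both in electronic energy in the gas phase.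

Now the other family, Pople basis again. Computed there is a barrier in electronic energy above the separated molecules at M06-2X/6-31G(d)//B3LYP-D3(BJ)/def2-SVP in the gas phase that comes to 12.8 kcal/mol. In this case set against B3LYP-D3(BJ)/def2-SVP, M06-2X/6-31G(d)//B3LYP-D3(BJ)/def2-SVP raises the barrier, counted from the separated molecules, by 3.0 kcal/mol, both in electronic energy in the gas phase.

One level is left. It shows a barrier in electronic energy above the separated molecules at M06-2X/def2-TZVP//B3LYP-D3(BJ)/def2-SVP in the gas phase that comes to 18.5 kcal/mol. For this one, set against B3LYP-D3(BJ)/def2-SVP, M06-2X/def2-TZVP//B3LYP-D3(BJ)/def2-SVP raises the barrier, counted from the separated molecules, by 8.6 kcal/mol, both in electronic energy in the gas phase.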